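You asked: which number is "the barrier" of this step, when one saddle point can be quoted in several ways?

Start with what is drawn: `C=C/[CH:7]=[C:3](C(C)=O)\[CH:4]=[CH:2]/[CH3:5]>>C=C[CH2:7]/[C:3](C(C)=O)=[CH:4]\[CH:2]=[CH2:5]`. On the left, C5 is a methyl carbon that carries H5 and sits on C2. C2 is doubly bonded to C4, and C4 is joined to C3. C3 carries the acetyl group and is doubly bonded to C7, and C7 carries the vinyl group. On the right, H5-C5 breaks and H5-C7 forms. C5-C2 rises to a double bond and C4-C3 rises to a double bond, while C2-C4 drops to a single bond and C3-C7 drops to a single bond.

The step drawn here, read from left to right, is a [1,5]-sigmatropic hydrogen shift.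

The forecaster reasoned that the outer vinyl group would be cut off from the rest of the conjugated system once C7 became saturated. It reasoned that an internal double bond bearing a methyl group would be traded for a terminal methylene. The forecaster concluded that both changes should cost stabilization and that the step should be uphill. It expected the carbonyl group to give the transition state no real help. The forecaster argued that the uphill reaction energy should push the saddle point up a bit.

Now for the numbers, and a convention comes with them: unless something else is named, barriers are counted from the reactant at its lowest located minimum and given in electronic energy, in the gas phase, at ωB97M-V/def2-TZVP//B3LYP-D3(BJ)/def2-SVP. The starting point is a 41.0 kcal/mol barrier above the reactant at its lowest located minimum, in electronic energy at ωB97M-V/def2-TZVP//B3LYP-D3(BJ)/def2-SVP in the gas phase. Turning to the height of the saddle point, the blind forecast of 35.0 kcal/mol for the barrier in electronic energy above the reactant at its lowest located minimum at ωB97M-V/def2-TZVP//B3LYP-D3(BJ)/def2-SVP in the gas phase lies 6.0 kcal/mol under the calculated value.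

Now walk through the kinds of energy. The next rung is a 38.1 kcal/mol barrier above the reactant at its lowest located minimum, in electronic energy with zero-point energy at ωB97M-V/def2-TZVP//B3LYP-D3(BJ)/def2-SVP in the gas phase. Then comes a 37.4 kcal/mol barrier above the reactant at its lowest located minimum, in enthalpy at ωB97M-V/def2-TZVP//B3LYP-D3(BJ)/def2-SVP in the gas phase. The harmonic treatment yields a 39.0 kcal/mol barrier above the reactant at its lowest located minimum, in free energy (harmonic, 1 atm) at ωB97M-V/def2-TZVP//B3LYP-D3(BJ)/def2-SVP in the gas phase. Treating the low modes in the other way yields a 38.8 kcal/mol barrier above the reactant at its lowest located minimum, in free energy (low modes after Grimme, 1 atm) at ωB97M-V/def2-TZVP//B3LYP-D3(BJ)/def2-SVP in the gas phase.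

The standard state of a free energy names the reference condition for each species, a fixed pressure for a gas and a fixed concentration for a dissolved species. On the concentration footing, the harmonic treatment stands at a 39.0 kcal/mol barrier above the reactant at its lowest located minimum, in free energy (harmonic, 1 M) at ωB97M-V/def2-TZVP//B3LYP-D3(BJ)/def2-SVP in the gas phase. The low-mode treatment on that footing stands at a 38.8 kcal/mol barrier above the reactant at its lowest located minimum, in free energy (low modes after Grimme, 1 M) at ωB97M-V/def2-TZVP//B3LYP-D3(BJ)/def2-SVP in the gas phase.

That leaves where the step leads. The step has a reaction energy of 2.6 kcal/mol between the reactant and the product, each at its lowest located minimum, in electronic energy at ωB97M-V/def2-TZVP//B3LYP-D3(BJ)/def2-SVP in the gas phase. The blind forecast of 6.0 kcal/mol for the reaction energy in electronic energy between the reactant and the product, each at its lowest located minimum at ωB97M-V/def2-TZVP//B3LYP-D3(BJ)/def2-SVP in the gas phase lies 3.4 kcal/mol over the calculated value. The path shows a reaction energy of 0.2 kcal/mol between the minima at the two ends of the path, in electronic energy at ωB97M-V/def2-TZVP//B3LYP-D3(BJ)/def2-SVP in the gas phase. That path carries a reaction energy of 2.3 kcal/mol between the minima at the two ends of the path, in electronic energy at B3LYP-D3(BJ)/def2-SVP in the gas phase.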